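What strikes the eye first in `CC[C:2](=[O:8])/[CH:7]=[CH:1]\[O:5][SiH:9](C)C>>CC/[C:2]([O:8][SiH:9](C)C)=[CH:7]/[CH:1]=[O:5]`? The forecaster thought of a ring. It pictured Si9 moving from O5 to O8 through a cycle of O5, C1, C7, C2, O8 and Si9.

As drawn, from left to right, this step is a 1,5-shift of a silyl group between the two oxygens of a silyl enol ether of a 1,3-dicarbonyl compound.

The drawing itself settles what has to change. Si9 is bonded to O5 on the left and to O8 on the right, so O8-Si9 forms and O5-Si9 breaks. Along the bridge, O8-C2 drops to a single bond and C2-C7 rises to a double bond, while C7-C1 drops to a single bond and C1-O5 rises to a double bond.

How would all this happen? The forecaster reasoned that the two bonds to silicon and the pi system would shift in concert. It pictured silicon as roughly pentacoordinate with both oxygens in apical-like positions. It argued that silicon would tolerate this well because of its size and its low-lying acceptor orbitals. That concerted character should keep the transition state central. Silicon would then stand about equidistant from the two oxygens, with each bond stretched beyond a normal single bond. The forecaster reasoned that the entropic cost in the barrier should be small because the rearrangement was unimolecular and the ring preformed.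

What has to be known to test this? The place of silicon between the two oxygens comes before anything else. Take the bond that has to break. The calculation has O5-Si9 at 1.72 Å at the reactant end of the path, set against O5-Si9 at 1.93 Å at the transition state. The forecast of 1.98 Å for O5-Si9 turned out 0.05 Å too long, which counts as a hit.

And the bond that has to form? The optimised structures show O8-Si9 at 1.72 Å at the product end of the path, set against O8-Si9 at 1.94 Å at the transition state. The forecast of 2.03 Å for O8-Si9 turned out 0.09 Å too long, which counts as a hit.

Lengths alone leave open how far the electrons have moved, and that question needs a measure. By bond order is meant the Wiberg bond order in the IAO basis, by charge the IAO charge, at B3LYP-D3(BJ)/def2-SVP. The two bonds to silicon appear as O8-Si9 with a bond order of 0.45 at the transition state and O5-Si9 with a bond order of 0.45. On the side of C2, the saddle point has O8-C2 with a bond order of 1.42 and C2-C7 with a bond order of 1.32. On the side of C1, it has C7-C1 with a bond order of 1.41 and C1-O5 with a bond order of 1.42.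

What do the atoms at the heart of the ring carry? The oxygen that loses silicon goes from -0.52 e on O5 at the reactant end of the path to -0.46 e on O5 at the transition state. The oxygen that receives it goes from -0.45 e on O8 at the reactant end of the path to -0.46 e on O8 at the transition state. Silicon itself goes from 1.15 e on Si9 at the reactant end of the path to 1.13 e on Si9 at the transition state.

Where on the way from one end to the other does that leave the saddle point? O8-Si9 has covered 61% of the way to its product bond order, and O5-Si9 has covered 38% of the way to its product bond order. The two forming and breaking bonds have made 49% of their change in bond order on average. The blind forecast that the transition state would be central holds: this is a central transition state.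

Only the energies remain, and their terms have to be named before any figure means something: energies are given in free energy (low modes after Grimme, 1 atm) at B3LYP-D3(BJ)/def2-TZVP//B3LYP-D3(BJ)/def2-SVP in the gas phase and a barrier is counted from the minimum at the reactant end of the path, unless something else is named. Comparing reactant and product, the calculation arrives at a reaction energy that comes to 0.5 kcal/mol in free energy (low modes after Grimme, 1 atm) between the minima at the two ends of the path at B3LYP-D3(BJ)/def2-TZVP//B3LYP-D3(BJ)/def2-SVP in the gas phase. How high is the pass between them? The computed answer is a barrier that comes to 10.6 kcal/mol in free energy (low modes after Grimme, 1 atm) above the minimum at the reactant end of the path at B3LYP-D3(BJ)/def2-TZVP//B3LYP-D3(BJ)/def2-SVP in the gas phase. The blind forecast of 22.0 kcal/mol for the barrier in free energy (low modes after Grimme, 1 atm) above the minimum at the reactant end of the path at B3LYP-D3(BJ)/def2-TZVP//B3LYP-D3(BJ)/def2-SVP in the gas phase turned out 11.4 kcal/mol too high.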